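In the reaction as drawn, `COC(=O)C[N+:2](=[CH2:9])[O-:6].COC[C:7]#[CH:8]>>COC[C:7]1=[CH:8][O:6][N:2](CC(=O)OC)[CH2:9]1`, a methylene bearing a methyl ester sits on the nitrogen N2 of the first reactant, and a methoxymethyl group sits on the alkyne carbon C7 of the second.

The step drawn here, read from left to right, is a 1,3-dipolar cycloaddition of a nitrone to an alkyne.

The nitrone `[CH2:9]=[N+:2]([O-:6])CC(=O)OC` has a formal positive charge on N2 and a formal negative charge on O6, and its carbon C9 is a methylene end, double-bonded to N2. Its reacting atoms are the three of the chain C9, N2, O6. The alkyne `[CH:8]#[C:7]COC` is terminal: C8 bears one hydrogen and is joined to C7 by the triple bond. Its reacting atoms are these two carbons. The product side holds one molecule, `COC[C:7]1=[CH:8][O:6][N:2](CC(=O)OC)[CH2:9]1`, a neutral ring of five atoms. Two bonds are new on that side: C9-C7 forms between the methylene end of the nitrone and the substituted alkyne carbon, and O6-C8 forms between the nitrone oxygen and the terminal alkyne carbon. No pair of atoms loses its connection in the drawing. C9-N2 drops to a single bond, and C7-C8 drops to a double bond. The formal charges on N2 and O6 are gone from the drawn product.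

The class is one in which two molecules become one; the level is B3LYP-D3(BJ)/def2-SVP in the gas phase, for geometries and harmonic frequencies too; each reaction energy is the difference between the separate, relaxed molecules of the two sides: what the product side has, less what the reactant side has. In electronic energy the reaction energy is -56.6 kcal/mol, with zero-point energy -52.3 kcal/mol: this step's correction comes to +4.3 kcal/mol. Every vibration keeps some energy even at absolute zero, its zero-point energy; two molecules end as one, so free motion has turned into further vibrations, and the product side holds more zero-point energy. Over all 22,029 computed steps in which two molecules become one, whatever their class, none larger than 28 non-hydrogen atoms, the median of the corrections is +4.5 kcal/mol and four in five fall between +3.4 kcal/mol and +5.6 kcal/mol; so a step of no known class is estimated by its electronic reaction energy plus 4.5 kcal/mol, with 1.1 kcal/mol as the margin. That margin comes from the classes counted, most of them cycloadditions, and holds less often outside them. The 424 steps counted for this class have their median correction at +3.9 kcal/mol, and four in five of the corrections lie between +3.3 kcal/mol and +4.3 kcal/mol; the step told here stands at the upper end of that range. The finer rule puts the reaction energy with zero-point energy of a further step of the class at its electronic reaction energy plus 3.9 kcal/mol, margin 0.6 kcal/mol, as far as that range reaches from the median; such a margin covers the correction alone and says nothing of how accurate either reaction energy is. On this step, by the count of molecules alone, -56.6 kcal/mol plus 4.5 kcal/mol gives -52.1 kcal/mol, 0.2 kcal/mol from the computed -52.3 kcal/mol: inside the count's margin of 1.1 kcal/mol. The class's rule on this step: -56.6 kcal/mol plus 3.9 kcal/mol gives -52.7 kcal/mol, 0.4 kcal/mol from the computed -52.3 kcal/mol, inside the class's margin of 0.6 kcal/mol; the nearer estimate is the coarser one.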